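I look first at what sits around the reacting atoms. The first partner is `C=C/[CH:6]=[N+:9](/C)[O-:1]`: C6 carries a vinyl group and one hydrogen and is double-bonded to N9, N9 carries a methyl group and the formal positive charge, and O1, attached to N9, carries the formal negative charge. The second partner is `C[C:3](C1CC1)=[S:4]`: C3 carries a methyl group and a cyclopropyl ring and is double-bonded to S4, which has nothing else on it.

The step as drawn is `C=C/[CH:6]=[N+:9](/C)[O-:1].C[C:3](C1CC1)=[S:4]>>C=C[C@@H:6]1[N:9](C)[O:1][C@:3](C)(C2CC2)[S:4]1`. As drawn, from left to right, this step is a 1,3-dipolar cycloaddition of a nitrone to a thiocarbonyl group.

Two bonds form in it, C6-S4 and O1-C3. C6-N9 drops to a single bond, and S4-C3 drops to a single bond as well. In the drawn product, C6, N9, O1, C3 and S4 make up a five-membered ring in which C3 holds both O1 and S4. The formal charges on N9 and O1 are gone. The vinyl group stays on C6 with its double bond intact, and the methyl group and the cyclopropyl ring stay on C3. C6 and C3 are both stereocentres in the product as drawn. The calculation follows the endo form, with the methyl group on C3 pointing to the side of N9, the dipole's middle atom.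

Two things are open for me: where on the path the transition state lies, and how high it stands. What follows is electronic energy at B3LYP-D3(BJ)/def2-SVP in the gas phase, with each barrier counted from the complex of the two partners, wherever nothing else is named. Charges are IAO charges and bond orders are Wiberg bond orders in the IAO basis.

The atoms to watch are C6 and S4, and O1 and C3. 24% of the way along the stretch of the path in which the bonds change, the electronic energy at B3LYP-D3(BJ)/def2-SVP in the gas phase lies 5.0 kcal/mol above the complex of the two partners; C6-S4 measures 2.88 Å (bond order 0.07), O1-C3 measures 2.37 Å (0.12).

Where does the transition state lie? The transition state comes at 60% of the stretch of the path in which the bonds change.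

Is it early, central or late by its bonds? Early or late is judged here by the bond orders: on average the two forming bonds have come 46% of their way at the transition state (early under 40%, late over 60%), which makes it central; the place on the way, in per cent of the stretch, is a second measure. The path has a single stage.

How high is the climb to it? The calculation gives a barrier of 10.1 kcal/mol at B3LYP-D3(BJ)/def2-SVP in the gas phase, in electronic energy, above the complex of the two partners. Beside it stands a barrier of 9.6 kcal/mol at ωB97M-V/def2-TZVP//B3LYP-D3(BJ)/def2-SVP in the gas phase, in electronic energy, above the complex of the two partners.

Then look again at C6-S4 and O1-C3. 96% of the way along the stretch of the path in which the bonds change, the electronic energy at B3LYP-D3(BJ)/def2-SVP in the gas phase lies 1.6 kcal/mol below the complex of the two partners; C6-S4 measures 2.03 Å (bond order 0.81), O1-C3 measures 1.50 Å (0.86).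

From the point at 96% of that stretch the energy has 3.2 kcal/mol yet to fall to the minimum at the product end of the path. The whole step has a -4.8 kcal/mol reaction energy at B3LYP-D3(BJ)/def2-SVP in the gas phase, in electronic energy, between the minima at the two ends of the path. For steps of this kind the more reliable ωB97M-V/def2-TZVP puts the reaction energy about 7 kcal/mol lower than B3LYP-D3(BJ)/def2-SVP does, which would make it about -12 kcal/mol for this step.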